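A: Take `COC(=O)c1ccc([C:5]#[N+:8][CH-:7][C:6](OC)=[O:2])cc1>>COC(=O)c1ccc(-[c:5]2[o:2][c:6](OC)[cH:7][n:8]2)cc1`. C5 carries a phenyl ring with a methoxycarbonyl group at position four. N8 sits next to C5 and bears the formal plus charge. C7, next to N8, bears the formal minus charge and holds the ester carbon C6, whose carbonyl oxygen is O2.

B: And the partner?

A: Here it is: `CO[C:6](=[O:2])[CH-:7][N+:8]#[C:5]c1ccc(F)cc1>>CO[c:6]1[o:2][c:5](-c2ccc(F)cc2)[n:8][cH:7]1`. The chain of reacting atoms is the same, with a fluorine at position four of the phenyl ring in place of the methoxycarbonyl group.

B: Which bonds change as drawn?

A: C5-O2 forms. The product holds a five-membered ring. C5-N8 is drawn triple in the reactant and stands as a ring bond in the product. C6-O2 is drawn double in the reactant and is a ring bond in the product too.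

B: Where does the change sit relative to those atoms?

A: The phenyl ring stands on C5, an atom that gains a bond. The substituent that differs stands at position four of that ring, further off, on neither a reacting atom nor a neighbour of one.

B: Then the open questions. How high is the barrier in each member? How far has C5-O2 come at each transition state? Where does each step end?

A: Take the barrier to begin with. Unless something else is named, an energy here is an electronic energy at ωB97M-V/def2-TZVP on geometries from B3LYP-D3(BJ)/def2-SVP in the gas phase and a barrier is counted from the reactant at its lowest located minimum. Going from the 4-fluorophenyl member to the 4-(methoxycarbonyl)phenyl member lowers the barrier in electronic energy above the reactant at its lowest located minimum at ωB97M-V/def2-TZVP//B3LYP-D3(BJ)/def2-SVP in the gas phase by 2.1 kcal/mol, from 7.2 kcal/mol to 5.1 kcal/mol.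

B: Now the transition states. The varied ring stands on C5, and the bond to ask about is C5-O2. How far has it come in each member?

A: The bond orders are of Wiberg's kind, in the IAO basis, at B3LYP-D3(BJ)/def2-SVP. The share of its change in bond order that C5-O2 has made at the transition state of the 4-fluorophenyl member, 18%, and that at the transition state of the 4-(methoxycarbonyl)phenyl member, 19%, are about the same. As for the place along the path, the transition state is early in both members.

B: Where does the step end?

A: Next comes the product: the reaction energy in electronic energy between the reactant and the product, each at its lowest located minimum at ωB97M-V/def2-TZVP//B3LYP-D3(BJ)/def2-SVP in the gas phase for the 4-fluorophenyl member, -30.7 kcal/mol, and that for the 4-(methoxycarbonyl)phenyl member, -30.6 kcal/mol, are about the same.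

B: And how does the barrier look at the level of the geometries?

A: There, the barrier in electronic energy above the reactant at its lowest located minimum at B3LYP-D3(BJ)/def2-SVP in the gas phase for the 4-(methoxycarbonyl)phenyl member, 6.0 kcal/mol, is lower than that for the 4-fluorophenyl member, 7.1 kcal/mol.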